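Which bonds change when this allylic sulfoxide rearranges, and what margin do I keep on a further step of its class?

Look at what sits around the sulfur in the drawing, an oxygen, an allyl chain and an acetoxymethyl group: `CC(=O)OC[S@:8]([CH2:1][CH:3]=[CH2:2])=[O:4]>>CC(=O)OC[S:8][O:4][CH2:2][CH:3]=[CH2:1]`. As drawn, from left to right, this step is a [2,3]-sigmatropic rearrangement of an allylic sulfoxide or selenoxide (the Mislow-Evans type).

On the left stands the sulfoxide. S8 bears O4 by a double bond as drawn, the acetoxymethyl group through its methylene carbon, and the allyl chain through C1. That chain runs from the methylene carbon C1 to the methine carbon C3, and C3 is double-bonded to the methylene end C2. S8 is a stereocentre in this drawing.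

On the right stands an open-chain sulfenate ester. S8 has two neighbours, the methylene carbon of the acetoxymethyl group and O4, and O4 bears the allyl chain through C2. The sulfur of the product is drawn with no stereocentre.

The new bond is C2-O4, and C1-S8 breaks. S8-O4 drops to a single bond, C2-C3 drops to a single bond, and C3-C1 rises to a double bond, with C1 now the methylene end of the chain. At the transition state S8, O4, C2, C3 and C1 form a ring of five atoms.

The energies are electronic, in the gas phase; each reaction energy is taken between the reactant and the product, each at its lowest located minimum; the geometries come from B3LYP-D3(BJ)/def2-SVP and stay the same at both levels. This step's reaction energy reads -12.2 kcal/mol at B3LYP-D3(BJ)/def2-SVP and -1.8 kcal/mol at ωB97M-V/def2-TZVP: the reaction energy shifts by +10.4 kcal/mol. For this class (139 counted steps), the same change of level shifts the reaction energy by +8.8 kcal/mol in the median, by +2.1 kcal/mol to +10.7 kcal/mol in eight of ten; this step is among those counted and lies inside that span. With a further step of this class in hand, the reaction energy at ωB97M-V/def2-TZVP is estimated as the one at B3LYP-D3(BJ)/def2-SVP plus 8.8 kcal/mol, allowing 6.7 kcal/mol (how far the span above reaches from its median); it is the shift's spread that the margin measures: how near either level comes to the true value is another matter. For this step the rule yields -12.2 kcal/mol plus 8.8 kcal/mol, that is -3.4 kcal/mol; the calculation at ωB97M-V/def2-TZVP has -1.8 kcal/mol, 1.6 kcal/mol away, inside the margin. In solution an allylic sulfoxide is as a rule more stable than its sulfenate, so that rearrangement usually runs slightly uphill.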